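Let us put both reactants on the board and read them as drawn. The hydrogen member is `O=[CH:7][NH:6][CH3:5]`, the isopropyl member is `CC(C)[C:7](=O)[NH:6][CH3:5]`. In each we see a methyl carbon C5 on N6, and N6 on the carbonyl carbon C7. H5 is one of the hydrogens on C5. Between reactant and product, C5-H5 breaks, C7-H5 forms and N6-C7 breaks, while C5-N6 rises to a double bond. The reacting atoms C5, N6, C7 and H5 form a ring of four atoms at the saddle point. The products are `C=N` in both cases, beside `C=O` or `CC(C)C=O`.

The one change sits on C7. That atom takes up H5 and gives up N6, and it carries either a hydrogen or an isopropyl group. We have changed a group directly on a reacting atom. What does that do to the barrier? Which of the two bonds at C7 responds, and does the charge on C7 respond with it?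

For the energies we fix a convention: what follows is electronic energy at ωB97X-D3/def2-TZVP in the gas phase wherever nothing else is named, with each barrier counted from the reactant as the data set optimised it. The energies at ωB97X-D3/def2-TZVP are those of the data set of Grambow, Pattanaik and Green; the set checked for each saddle point that the motion of the imaginary mode fits the bonds that change and reports no path followed down from any of them; bond orders, charges and any energy named at B3LYP-D3(BJ)/def2-SVP are ours, on the data set's geometries. On the barrier itself: from the hydrogen member to the isopropyl member the barrier in electronic energy at ωB97X-D3/def2-TZVP in the gas phase (above the reactant as the data set optimised it) goes up by 1.4 kcal/mol, from 93.6 kcal/mol to 95.0 kcal/mol.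

Now we set the two saddle points side by side. A word on the bookkeeping: the charges are IAO charges and the bond orders are of Wiberg's kind, in the IAO basis, at B3LYP-D3(BJ)/def2-SVP on the data set's geometries. The bond we ask about at the start is N6-C7, the one that C7 gives up. In the optimised structures, N6-C7 at the transition state of the hydrogen member, 1.77 Å, is shorter than that bond at the transition state of the isopropyl member, 1.82 Å. How much of the remaining geometry of the four-atom ring differs? Here we find that the two members are about the same in the C7-H5 distance, the C5-H5 distance, the charge on H5 and the charge on C5, all at the transition state.

Then the hydrogen between its two carbons, member by member. For hydrogen on C7, C5-H5 at the transition state of the hydrogen member, 1.55 Å, is longer than C7-H5, 1.27 Å. For isopropyl on C7, C5-H5 at the transition state of the isopropyl member, 1.53 Å, is longer than C7-H5, 1.28 Å.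

How do the two bonds at C7 compare in how far they have changed? We get that at the transition state of the hydrogen member, C7-H5 and N6-C7 are about equally far along, and that at the transition state of the isopropyl member, N6-C7 and C7-H5 are about equally far along.

Next the charge on the substituted atom: the charge on C7 at the transition state of the isopropyl member, 0.34 e, is more positive than that at the transition state of the hydrogen member, 0.22 e. Its neighbour in the breaking bond comes out as N6 with a charge of -0.45 e at the transition state of the hydrogen member and N6 with a charge of -0.47 e at the transition state of the isopropyl member.

Where does each saddle point lie between its two sides? The computed answer is that the transition state is late in both members. That leaves the product side, and for it the reaction energy in electronic energy at ωB97X-D3/def2-TZVP in the gas phase (between the two sides as the data set optimised them) for the hydrogen member, 42.8 kcal/mol, is higher than that for the isopropyl member, 39.4 kcal/mol.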